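Problem. Isobutane and a diaminoalkene exchange two hydrogen atoms in one step: `C[CH:8](C)[CH3:6].N/[CH:3]=[CH:9]/N>>C[C:8](C)=[CH2:6].N[CH2:3][CH2:9]N`. How high is the barrier of this step, and what is its reaction energy? The convention of the answer: what follows is electronic energy at B3LYP-D3/TZVP in the gas phase wherever nothing else is named, with each barrier counted from the separate reactants, each as the data set optimised it on its own. The energies are the RGD1 data set's own, at B3LYP-D3/TZVP; the set assigned the saddle point to this reaction with a trained classifier and reports no path followed from it at a DFT level; bond orders and charges are ours, at B3LYP-D3(BJ)/def2-SVP on the data set's geometries.

Solution. The drawn structures fix the bookkeeping. In the reactant `C[CH:8](C)[CH3:6]`, C8 is the carbon that bears two methyl groups, the hydrogen H8 and the methyl carbon C6, and H6 is one of the hydrogens on C6. In the reactant `N/[CH:3]=[CH:9]/N`, C3 and C9 are joined by a double bond and each bears an amino group. In the products, `[CH2:6]=[C:8](C)C` has neither H8 nor H6, and `N[CH2:3][CH2:9]N` has both. C8-H8 breaks and C6-H6 breaks. H8-C9 forms and H6-C3 forms. C8-C6 rises to a double bond, and C9-C3 drops to a single bond. The reacting atoms C8, H8, C9, C3, H6 and C6 form a ring of six atoms at the transition state.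

The question of the barrier comes next. The forecaster reasoned that two strong carbon-hydrogen bonds would have to be loosened at once between two closed-shell molecules. It reasoned that the two methyl groups on C8 should help the developing alkene, and that the two amino groups should make the double bond readier to take up hydrogen. The forecaster expected this help to count for less than the intrinsic cost of the six-centre double transfer. The calculation gives a barrier in electronic energy at B3LYP-D3/TZVP in the gas phase (above the separate reactants, each as the data set optimised it on its own) that comes to 47.8 kcal/mol. On the barrier: the blind forecast of 46.0 kcal/mol for the barrier in electronic energy at B3LYP-D3/TZVP in the gas phase (above the separate reactants, each as the data set optimised it on its own) came out 1.8 kcal/mol too low, which counts as a hit.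

The energy balance of the two sides is the second quantity asked for. The same kinds of bond stand on both sides: two carbon-hydrogen bonds and one carbon-carbon double bond are given up, and two carbon-hydrogen bonds and one carbon-carbon double bond are made. The calculation gives a reaction energy of -0.9 kcal/mol in electronic energy at B3LYP-D3/TZVP in the gas phase (between the molecules of the two sides, each as the data set optimised it on its own). For the back reaction it gives a 48.7 kcal/mol reverse barrier in electronic energy at B3LYP-D3/TZVP in the gas phase (above the separate products, each as the data set optimised it on its own).

What remains is the position of the two hydrogens at the saddle point. The forecaster thought that C8-H8 was the weaker of the two breaking bonds. It expected this bond to be stretched while H8-C9 would still be long. The geometry of the saddle point has H8-C9 at 1.32 Å and H6-C3 at 1.42 Å and C8-H8 at 1.42 Å and C6-H6 at 1.33 Å at the transition state. On the forming bond of the tertiary hydrogen: the forecast of 1.50 Å for H8-C9 came out 0.18 Å too long. On its breaking bond: the forecast of 1.38 Å for C8-H8 came out 0.04 Å too short, which counts as a hit.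

Bond orders give a second view of the same picture; charges are IAO charges and bond orders are Wiberg bond orders in the IAO basis, at B3LYP-D3(BJ)/def2-SVP on the data set's geometries. For the tertiary hydrogen the calculation gives a C8-H8 bond order of 0.41 at the transition state and an H8-C9 bond order of 0.52. For the methyl hydrogen it gives a C6-H6 bond order of 0.52 and an H6-C3 bond order of 0.42. The two carbon-carbon bonds of the ring show a C8-C6 bond order of 1.30 and a C9-C3 bond order of 1.28. On the four bonds to hydrogen as a group: on average the four forming and breaking bonds stand at 51% of their change in bond order, and the calculation gives a synchronicity of 0.93 at the transition state. On the place of the saddle point between the two sides: the transition state is central.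

In short: a barrier of 47.8 kcal/mol in electronic energy at B3LYP-D3/TZVP in the gas phase (above the separate reactants, each as the data set optimised it on its own); a reaction energy of -0.9 kcal/mol in electronic energy at B3LYP-D3/TZVP in the gas phase (between the molecules of the two sides, each as the data set optimised it on its own). A second calculation, at the more reliable ωB97M-V/def2-TZVP//B3LYP-D3(BJ)/def2-SVP and with each molecule at its lowest located minimum, gives this step a forward barrier of 56.6 kcal/mol and a reaction energy of +3.0 kcal/mol. In electronic energy the step is therefore uphill, not downhill.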